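`C[C:1]1(C)[C:4](=O)[O:9][C@@H:6]1c1ccccc1F>>C[C:1](C)=[CH:6]c1ccccc1F.O=[C:4]=[O:9]`

`C[C:1]1(C)[C:4](=O)[O:9][C@@H:6]1c1ccoc1>>C[C:1](C)=[CH:6]c1ccoc1.O=[C:4]=[O:9]`

Read from left to right, both reactions drawn here are of one class: each is a loss of carbon dioxide from a beta-lactone ([2+2] cycloreversion to an alkene).

The ring and every reacting atom are the same in the 2-fluorophenyl member and the 3-furyl member. Each reactant is a beta-lactone, a four-membered ring of three carbons and one oxygen. The ring atoms run in the order C1, C4, O9, C6. C1 carries two methyl groups, C4 is the carbonyl carbon, O9 is the ring oxygen, and C6 carries one hydrogen and the group that differs. In both reactions C1-C4 and C6-O9 break. C1-C6 rises to a double bond, and O9-C4 rises to a double bond. The one group that is changed is bonded directly to C6, an atom of the breaking C6-O9 bond: in the 2-fluorophenyl member it is a benzene ring with fluorine on the carbon next to the point of attachment, and in the 3-furyl member it is a furan ring attached through a carbon that has no bond to the furan oxygen. Each reaction gives two products. One is carbon dioxide, which contains C4, O9 and the carbonyl oxygen. The other is an alkene, in which C1 bears the two methyl groups and C6 bears the hydrogen and the changed group.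

The zero of both barriers is the reactant at its lowest located minimum; one set of geometries, from B3LYP-D3(BJ)/def2-SVP, serves both kinds of energy, and the harmonic frequencies come from there too; no lower barrier is named where the two lie within 1.0 kcal/mol; the level and the medium stay the same throughout: B3LYP-D3(BJ)/def2-SVP, in the gas phase; the free energies are for 298.15 K, each molecule taken as an ideal gas at 1 atm.

For the 2-fluorophenyl member the barrier in electronic energy is 38.5 kcal/mol, for the 3-furyl member it is 32.6 kcal/mol: the two lie 5.9 kcal/mol apart, and the 3-furyl member has the lower barrier.

In free energy the barrier is 34.9 kcal/mol for the 2-fluorophenyl member and 30.3 kcal/mol for the 3-furyl member: the two lie 4.6 kcal/mol apart, and the 3-furyl member has the lower barrier.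

Going from electronic energy to free energy, the barrier of the 2-fluorophenyl member moves by -3.6 kcal/mol, that of the 3-furyl member by -2.3 kcal/mol; the gap between the two, counted as the 3-furyl member's barrier less the 2-fluorophenyl member's, changes from -5.9 kcal/mol to -4.6 kcal/mol, by 1.3 kcal/mol.

For the 196 pairs counted in this class, which 106 reactions make up, a gap moves by 0.3 kcal/mol in the median where a barrier moves by 3.1 kcal/mol (sizes alone), and by 0.7 kcal/mol or less in eight pairs of ten; counted over the 151 pairs whose gap is called in electronic energy: the same order in free energy in 142, the other order in none, too close to call in 9; this pair is among those counted.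

Should a further pair of this class come up, the estimate of the gap in free energy is the gap in electronic energy, to within 0.7 kcal/mol in eight cases of ten; the barriers themselves move at least twice as far: 3.1 kcal/mol in the median against 0.3 kcal/mol; these numbers leave aside how near the harmonic treatment comes to the truth.

The gap of this pair moves by 1.3 kcal/mol, which lies beyond the 0.7 kcal/mol that covers eight cases of ten; the pair's order holds: the 3-furyl member has the lower barrier in electronic energy and in free energy.

How often such an estimate holds was counted on some computed cases of the class; for further cases it may hold less often.

Outside that comparison, on the same geometries, the more reliable ωB97M-V/def2-TZVP gives electronic barriers of 45.5 kcal/mol for the 2-fluorophenyl member and 39.4 kcal/mol for the 3-furyl member.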